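The ring of atoms in which the bonds change can be read from the reaction as drawn, `C/[N:3]=[N+:5](\C)[N-:7]c1ccccc1.C[C:1]#[CH:9]>>C[N:3]1[N:5](C)[N:7](c2ccccc2)[CH:9]=[C:1]1C`. The step drawn here, read from left to right, is a 1,3-dipolar cycloaddition of an azimine to an alkyne. At the saddle point the reacting atoms form a ring of five: N3, N5 and N7 from the nitrogen chain of `C/N=[N+](\C)[N-]c1ccccc1`, with C1 and C9 from `C#CC`.

The drawn structures give the details. N3 carries a methyl group and has a double bond to N5. N5 carries the second methyl group and the formal positive charge. N7 carries the phenyl ring and the formal negative charge. In the alkyne, C1 carries the methyl group and C9 carries the hydrogen. Two bonds form, N3-C1 and N7-C9, joining the ends of the nitrogen chain to the two alkyne carbons. N3-N5 drops to a single bond. C1-C9 is drawn as a triple bond on the left and as a double bond on the right, and the product is drawn with no formal charges.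

How high is the saddle point for this step, and how much energy separates its two sides? How far do these numbers differ from one level to another? The saddle point and the minima on both sides were optimised at B3LYP-D3(BJ)/def2-SVP. Every other level in this discussion is a single point on those same geometries.

Unless something else is named, an energy here is an electronic energy at B3LYP-D3(BJ)/def2-SVP in the gas phase, and a barrier is counted from the separated molecules. For the geometry's own level, the calculation finds a barrier in electronic energy above the separated molecules at B3LYP-D3(BJ)/def2-SVP in the gas phase that comes to 10.2 kcal/mol. The step as a whole comes with a reaction energy of -65.6 kcal/mol in electronic energy between the separate, relaxed molecules of the two sides at B3LYP-D3(BJ)/def2-SVP in the gas phase.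

Among the single points, B3LYP/6-31G(d) is the next to take up. The saddle point there shows a barrier in electronic energy above the separated molecules at B3LYP/6-31G(d)//B3LYP-D3(BJ)/def2-SVP in the gas phase that comes to 17.6 kcal/mol. The whole step carries a reaction energy of -57.1 kcal/mol in electronic energy between the separate, relaxed molecules of the two sides at B3LYP/6-31G(d)//B3LYP-D3(BJ)/def2-SVP in the gas phase. Going from B3LYP-D3(BJ)/def2-SVP to B3LYP/6-31G(d)//B3LYP-D3(BJ)/def2-SVP, in electronic energy in the gas phase, raises the barrier, counted from the separated molecules, by 7.3 kcal/mol.

Two levels then pair one functional with two basis sets, and M06-2X/6-311+G(d,p) comes up ahead of M06-2X/def2-TZVP. The first of these yields a barrier in electronic energy above the separated molecules at M06-2X/6-311+G(d,p)//B3LYP-D3(BJ)/def2-SVP in the gas phase that comes to 14.1 kcal/mol. For the two sides of the step, the calculation has a reaction energy of -64.6 kcal/mol in electronic energy between the separate, relaxed molecules of the two sides at M06-2X/6-311+G(d,p)//B3LYP-D3(BJ)/def2-SVP in the gas phase. Going from B3LYP-D3(BJ)/def2-SVP to M06-2X/6-311+G(d,p)//B3LYP-D3(BJ)/def2-SVP, in electronic energy in the gas phase, raises the barrier, counted from the separated molecules, by 3.9 kcal/mol.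

The second of the pair yields a barrier in electronic energy above the separated molecules at M06-2X/def2-TZVP//B3LYP-D3(BJ)/def2-SVP in the gas phase that comes to 16.0 kcal/mol. Its counterpart for the whole step is a reaction energy of -62.4 kcal/mol in electronic energy between the separate, relaxed molecules of the two sides at M06-2X/def2-TZVP//B3LYP-D3(BJ)/def2-SVP in the gas phase. Going from B3LYP-D3(BJ)/def2-SVP to M06-2X/def2-TZVP//B3LYP-D3(BJ)/def2-SVP, in electronic energy in the gas phase, raises the barrier, counted from the separated molecules, by 5.8 kcal/mol.

One level remains, PBE0-D3(BJ)/def2-SVP. What does it give for the same saddle point and the same two sides? The saddle point stands at a barrier in electronic energy above the separated molecules at PBE0-D3(BJ)/def2-SVP//B3LYP-D3(BJ)/def2-SVP in the gas phase that comes to 9.3 kcal/mol. The whole step comes with a reaction energy of -74.1 kcal/mol in electronic energy between the separate, relaxed molecules of the two sides at PBE0-D3(BJ)/def2-SVP//B3LYP-D3(BJ)/def2-SVP in the gas phase. Going from B3LYP-D3(BJ)/def2-SVP to PBE0-D3(BJ)/def2-SVP//B3LYP-D3(BJ)/def2-SVP, in electronic energy in the gas phase, moves the barrier, counted from the separated molecules, by 1.0 kcal/mol, which counts as about the same.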